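Two new bonds have to be made in `C=C/[CH:1]=[N+:2](/C)[O-:6].C/[CH:9]=[CH:5]/C=O>>C=C[C@@H:1]1[N:2](C)[O:6][C@H:9](C)[C@H:5]1C=O`: C1-C5 and O6-C9. C1 is the carbon doubly bonded to N2, and it also carries a vinyl group, whose own double bond stays as drawn. N2 bears the positive charge and a methyl group, and O6 is the negatively charged oxygen on N2. In the other molecule, C5 carries the formyl group and C9 a methyl group. Both C1-N2 and C5-C9 are drawn double on the left, and each drops to a single bond in the product. On the right of the arrow, C1, N2, O6, C9 and C5 stand in one ring of five atoms.

As drawn, from left to right, this step is a 1,3-dipolar cycloaddition of a nitrone to an alkene.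

What structures does the calculation rest on? The saddle point and the minima on both sides were optimised at B3LYP-D3(BJ)/def2-SVP, and every other level is a single point on those geometries. At that saddle point the reacting atoms form a ring of five atoms, and the saddle's shape is endo, with the formyl group s-cis to the C5-C9 double bond.

Two questions are open. How far does the barrier differ from level to level on these structures? And what does the reaction energy come to at each of them?

The setting, unless another is named: electronic energy, B3LYP-D3(BJ)/def2-SVP, the gas phase, with a barrier measured from the separated molecules.

Take first the other level with the same basis set. In the calculation, set against B3LYP-D3(BJ)/def2-SVP, B3LYP/def2-SVP//B3LYP-D3(BJ)/def2-SVP raises the barrier, counted from the separated molecules, by 9.1 kcal/mol; both barriers are in electronic energy in the gas phase.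

Next comes a level with a different basis set as well. Computed the same way, set against B3LYP-D3(BJ)/def2-SVP, M06-2X/6-31G(d)//B3LYP-D3(BJ)/def2-SVP lowers the barrier, counted from the separated molecules, by 1.2 kcal/mol; both barriers are in electronic energy in the gas phase.

How high, then, is the barrier itself at each level? As computed, level after level on the same structures (the saddle point and the minima on both sides, from B3LYP-D3(BJ)/def2-SVP), the barrier in electronic energy above the separated molecules in the gas phase reads 4.3 kcal/mol at B3LYP-D3(BJ)/def2-SVP, 13.4 kcal/mol at B3LYP/def2-SVP and 3.1 kcal/mol at M06-2X/6-31G(d).

That leaves the second question, the energy of the product against the separate reactants. The level of the geometry gives a reaction energy of -19.5 kcal/mol at B3LYP-D3(BJ)/def2-SVP in the gas phase, in electronic energy, between the separate, relaxed molecules of the two sides. The two single points give a reaction energy of -11.9 kcal/mol at B3LYP/def2-SVP//B3LYP-D3(BJ)/def2-SVP in the gas phase, in electronic energy, between the separate, relaxed molecules of the two sides and a reaction energy of -31.3 kcal/mol at M06-2X/6-31G(d)//B3LYP-D3(BJ)/def2-SVP in the gas phase, in electronic energy, between the separate, relaxed molecules of the two sides. Outside that comparison, ωB97M-V/def2-TZVP, which benchmarks usually find more accurate, gives this step a barrier of 7.9 kcal/mol and a reaction energy of -27.4 kcal/mol on the same geometries.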